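Student: How high is the barrier when `[H]/N=[CH:3]\[C:7](C[CH:8]=[C:1](O)[OH:9])=N/[H]` splits into `[H]/N=C1/CC1C(=O)O` and `C=N`, and what does the transition state look like?

Let us start with what a forecaster could see and what was hidden from it. It had the drawn structures, the list of bonds that change, the level of theory and the medium. It had no number from the calculation.

The structures themselves say this. The hydroxyl hydrogen H9 leaves O9 and goes to C3, so O9-H9 breaks and C3-H9 forms. C7-C3 breaks, which sets the small imine free. C7-C8 forms, and with the methylene carbon between C7 and C8 that makes a three-membered ring in the product. C1-C8 drops to a single bond and C1-O9 rises to a double bond, so the two hydroxyl groups on C1 end as a carboxylic acid. The reacting atoms H9, O9, C1, C8, C7 and C3 form a ring of six atoms.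

From this the forecaster reasoned as follows. It expected closing a small ring onto a trigonal imine carbon to be awkward, and it expected that to push the barrier up. The forecaster thought that delivering a hydrogen to a carbon that is itself detaching would demand two motions well tuned to each other. Against this, it expected the change to a carboxylic acid to pull the reaction along. The barrier should therefore fall in the middle of the range it pictured for group transfers of this type. The moving hydrogen, the forecaster argued, should be roughly midway yet closer to oxygen. The ring-closing bond should still be long, the forecaster judged, since it thought this the hardest motion. With much movement of heavy atoms, it expected a transition state lying midway between the two ends.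

Now the geometry. The optimised saddle point has an O9-H9 distance of 1.41 Å at the transition state, against an O9-H9 distance of 0.97 Å at the reactant end of the path. The blind forecast of 1.25 Å for O9-H9 at the transition state is 0.16 Å shorter than the calculated value. The bond that closes the ring comes next: the structure shows a C7-C8 distance of 2.25 Å, to be set beside a C7-C8 distance of 1.50 Å at the product end of the path. On this length, the blind forecast of 2.15 Å for C7-C8 at the transition state is 0.10 Å shorter than the calculated value and counts as a hit.

For the energy a convention is needed: what follows is electronic energy at ωB97M-V/def2-TZVP on geometries from B3LYP-D3(BJ)/def2-SVP in the gas phase wherever nothing else is named, with each barrier counted from the minimum at the reactant end of the path. The calculation gives a barrier of 74.6 kcal/mol in electronic energy above the minimum at the reactant end of the path at ωB97M-V/def2-TZVP//B3LYP-D3(BJ)/def2-SVP in the gas phase. The blind forecast of 45.0 kcal/mol for the barrier in electronic energy above the minimum at the reactant end of the path at ωB97M-V/def2-TZVP//B3LYP-D3(BJ)/def2-SVP in the gas phase lies 29.6 kcal/mol under the calculated value.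

What remains is how far the bonds have come, and for that the charges are IAO charges and the bond orders are of Wiberg's kind, in the IAO basis, at B3LYP-D3(BJ)/def2-SVP. C7-C3 has made 70% of its change in bond order at the transition state, and O9-H9 has made 68% of its change in bond order. C3-H9 has made 64% of its change in bond order, while C7-C8 has made 19% of its change in bond order. Over all of them, the four forming and breaking bonds have made 55% of their change in bond order on average. As to where the saddle point lies, the blind forecast that the transition state would be central holds: this is a central transition state.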